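`C/[CH:9]=[CH:4]/[CH2:6][O:7]/[CH:1]=[CH:3]\CC#N`

A: Start with the ring of atoms in which the bonds change. Going round, it runs C1, O7, C6, C4, C9, C3 and back to C1, six atoms in all. The reactant is `C/[CH:9]=[CH:4]/[CH2:6][O:7]/[CH:1]=[CH:3]\CC#N`, an ether oxygen with an alkene arm on either side.

B: Where do the substituents stand?

A: C9 carries a methyl group. C3 carries a methylene that ends in a cyano group. C1, C4 and C6 bear only hydrogen besides their ring partners.

B: And the changes, bond by bond?

A: C3-C9 forms. O7-C6 breaks. C1-O7 rises to a double bond, and that makes the aldehyde. C6-C4 rises to a double bond, which gives the vinyl end. C3-C1 drops to a single bond. C4-C9 drops to a single bond. The product is `[CH2:6]=[CH:4][C@@H:9](C)[C@H:3]([CH:1]=[O:7])CC#N`, with C3 and C9 now both stereocentres next to each other.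

B: What shape does the saddle point take?

A: In the optimised structure the six reacting atoms form a chair.

B: Then the open questions. How high is the barrier? And how does that figure depend on the level applied to the same geometries?

A: A convention comes ahead of any energy: barriers are counted from the reactant at its lowest located minimum; unless something else is named they are given in electronic energy, in the gas phase, at ωB97M-V/def2-TZVP//B3LYP-D3(BJ)/def2-SVP.

B: Agreed. The height, then?

A: For this saddle point the calculation finds a 32.3 kcal/mol barrier in electronic energy above the reactant at its lowest located minimum at ωB97M-V/def2-TZVP//B3LYP-D3(BJ)/def2-SVP in the gas phase.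

B: One figure out of several. What do the other levels say?

A: Side by side, with the saddle point and the minima on both sides kept as optimised at B3LYP-D3(BJ)/def2-SVP, the barrier in electronic energy above the reactant at its lowest located minimum in the gas phase comes to 26.6 kcal/mol at B3LYP-D3(BJ)/def2-SVP, 25.7 kcal/mol at B3LYP-D3(BJ)/def2-TZVP, 32.0 kcal/mol at M06-2X/6-311+G(d,p), 29.8 kcal/mol at PBE0-D3(BJ)/def2-SVP and 32.3 kcal/mol at ωB97M-V/def2-TZVP.

B: Take them one at a time against the level of the geometry. What does changing only the basis set do?

A: Set against B3LYP-D3(BJ)/def2-SVP, B3LYP-D3(BJ)/def2-TZVP//B3LYP-D3(BJ)/def2-SVP moves the barrier, counted from the reactant at its lowest located minimum, by 0.9 kcal/mol, which counts as about the same, both in electronic energy in the gas phase.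

B: And a change of functional?

A: Set against B3LYP-D3(BJ)/def2-SVP, PBE0-D3(BJ)/def2-SVP//B3LYP-D3(BJ)/def2-SVP raises the barrier, counted from the reactant at its lowest located minimum, by 3.2 kcal/mol, both in electronic energy in the gas phase.

B: The remaining one with its own shift?

A: Set against B3LYP-D3(BJ)/def2-SVP, M06-2X/6-311+G(d,p)//B3LYP-D3(BJ)/def2-SVP raises the barrier, counted from the reactant at its lowest located minimum, by 5.4 kcal/mol, both in electronic energy in the gas phase.

B: That leaves the medium. What does a continuum around the molecule do to the height?

A: For the first model, going from the gas phase to a conductor-like polarizable continuum model of acetonitrile at B3LYP-D3(BJ)/def2-SVP, in electronic energy, lowers the barrier, counted from the reactant at its lowest located minimum, by 2.0 kcal/mol.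

B: The same solvent under the other model?

A: Going from the gas phase to the SMD (solvation model based on density) continuum model of acetonitrile at B3LYP-D3(BJ)/def2-SVP, in electronic energy, lowers the barrier, counted from the reactant at its lowest located minimum, by 1.4 kcal/mol.

B: And the second solvent?

A: Going from the gas phase to the SMD (solvation model based on density) continuum model of toluene at B3LYP-D3(BJ)/def2-SVP, in electronic energy, moves the barrier, counted from the reactant at its lowest located minimum, by 0.3 kcal/mol, which counts as about the same.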